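What is the first structure, as drawn? It is `CC(C)(C=O)CC#N`, with labels `C[C:1](C)([CH:3]=O)[CH2:7][C:4]#N`. C1 is a carbon with four carbon neighbours: two methyl groups, the aldehyde carbon C3 and the methylene carbon C7. C3 carries a double-bonded oxygen and the hydrogen H3. C7 carries the cyano carbon C4, which is triple-bonded to nitrogen. The drawing has no ring and no formal charge.

The labels are carried from one step into the next, so that an atom has one label throughout. Where a molecule has several like atoms, which of them gets the label is our convention, no finding. From the first structure to the last, by the labels: C3-C4, C1-H3 and C7-C3 are there at the end and were not at the start; C1-C3, C7-C4 and C3-H3 were there at the start and are not at the end.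

That tally leaves several questions unanswered. Which of these changes belongs to which step? What molecules stand between the two ends? How high is each barrier, and how far has each bond come at its saddle point?

What changes in the first step? In the calculation, in step 1 C3-C4 forms and C1-C3 and C7-C4 break. The four carbons C1, C3, C4 and C7 are the reacting atoms, and at the transition state they form a ring of four atoms.

What does that give? Two molecules: `C=C(C)C` and `N#CC=O`, with labels `C[C:1](C)=[CH2:7]` and `N#[C:4][CH:3]=O`. In the reactant the aldehyde group sits on C1 and the cyano group on C7. In the products neither group is on the hydrocarbon frame; the two are bonded to one another, and C3 is bonded to C4, to its oxygen and to H3. What remains of the frame is C1 with its two methyl groups and C7 with its two hydrogens. C1-C7 rises to a double bond. The other bonds of the drawing are unchanged: the methyl groups remain on C1, the oxygen on C3 and the nitrogen on C4.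

How high is the barrier? At B3LYP-D3/TZVP in the gas phase, all energies are electronic energies, without zero-point or thermal corrections; a barrier counts from the side before its step, each molecule optimised on its own. The energies are the RGD1 data set's own, at B3LYP-D3/TZVP; the set tied each saddle point to its reaction by a trained classifier and reports no path followed from any of them at a DFT level; bond orders and charges are ours, at B3LYP-D3(BJ)/def2-SVP on its geometries. For this fragmentation the computed result is a barrier of 83.3 kcal/mol for step 1. The two products come with a reaction energy of 33.1 kcal/mol for step 1. The way back has a reverse barrier of 50.2 kcal/mol for step 1.

How far has each bond come at that saddle point? A word on terms: by bond order is meant the Wiberg bond order in the IAO basis, by charge the IAO charge, at B3LYP-D3(BJ)/def2-SVP on the data set's geometries. The optimised structure has C3-C4 at 1.86 Å and C1-C3 at 1.81 Å and C7-C4 at 2.12 Å at the saddle point of step 1. The forming bond appears as C3-C4 with a bond order of 0.53, the two breaking bonds as C1-C3 with a bond order of 0.56 and C7-C4 with a bond order of 0.30. The bond between the two frame carbons appears as C1-C7 with a bond order of 1.25.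

What does the reactant side of the second step offer? It is the pair just drawn, `[CH2:7]=[C:1](C)C` and `N#[C:4][CH:3]=O`. The alkene has its double bond between C1, which bears the two methyl groups, and the methylene carbon C7. The aldehyde carbon C3 of the partner molecule is bonded to oxygen, to the cyano carbon C4 and to H3.

What changes here? By the computed structures, in step 2 C1-H3 and C7-C3 form and C3-H3 breaks. The reacting atoms C1, C7, C3 and H3 form a ring of four atoms at the transition state.

What molecule does that give? One molecule, `CC(C)CC(=O)C#N`, with labels `C[CH:1](C)[CH2:7][C:3](=O)[C:4]#N`. The carbon-hydrogen bond of the aldehyde group has added across the double bond of the alkene: C7 is bonded to the carbonyl carbon C3, and C1 carries the former H3 beside its two methyl groups. C1-C7 drops to a single bond. C3 keeps its oxygen and the cyano carbon C4, and it is a ketone carbon, with a carbon neighbour on either hand, in place of an aldehyde carbon.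

How high is this barrier? The second step comes out with a barrier of 40.6 kcal/mol for step 2. Its product side brings a reaction energy of -28.6 kcal/mol for step 2. The reverse reaction has a reverse barrier of 69.2 kcal/mol for step 2.

How far has each bond come at this saddle point? The optimised geometry shows C1-H3 at 1.72 Å and C7-C3 at 1.67 Å and C3-H3 at 1.22 Å at the saddle point of step 2. The two forming bonds appear as C1-H3 with a bond order of 0.19 and C7-C3 with a bond order of 0.73, the breaking bond as C3-H3 with a bond order of 0.65. The bond between the two alkene carbons is found as C1-C7 with a bond order of 1.12.

Now the energies of the chain as a whole. The numbers do not say that a molecule would take this road: the data set holds each step as an entry of its own, and the joining is ours: one entry's product side is the next entry's reactant side, and its energies in the two entries agree within 0.05 kcal/mol. One scale for both steps shows the products of step 1 lying 33.1 kcal/mol above the starting molecule. On where this road stops: the end of this chain lies 4.5 kcal/mol above the starting molecule. On the two steps set against each other: step 1 has the largest barrier, 83.3 kcal/mol, which is also the largest rise to any later saddle point: judged by electronic energy, it is the slowest step of this chain. On the summit: the highest point of this chain is the saddle point of step 1, 83.3 kcal/mol above the starting molecule. On the second saddle point: step 2's barrier, 40.6 kcal/mol, is counted from the products of step 1, which lie 33.1 kcal/mol above the starting molecule: so the saddle point of step 2 lies 73.7 kcal/mol above the starting molecule.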